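A: Start with the drawn reactant, `C[c:6]1[o:9][cH:8][n:5][cH:4]1`. It is a ring of five atoms. C6 carries the methyl group and is bonded to O9 and to C4. C8 sits between O9 and N5 and bears a hydrogen, as does C4.

B: And the product?

A: `C[C:6](=[O:9])[C@@H:4]1[N:5]=[CH:8]1`. A ring of three atoms, made of C4, N5 and C8, with an acetyl group hanging on C4. C6 is now the carbonyl carbon of that acetyl group and O9 its oxygen.

B: Then the changes can be named from the drawings. C8-O9 breaks. C4-C8 forms. C6-O9 rises to a double bond, and C6-C4 drops to a single bond.

A: Yes. The methyl group keeps its place on C6 throughout.

B: What would one make of this from the structures alone?

A: The forecaster reasoned that the product should lie high above the reactant. It reasoned that a stabilised ring would be given up for a small ring, and it thought that the new carbonyl group would be the only compensation. The forecaster concluded that the transition state should look like the product and come late.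

B: And the sequence?

A: The forecaster expected the carbon-oxygen bond to open before the carbon-carbon bond closes. It reasoned that O9 could take up electron density toward the carbonyl with C6, and that C8 would then be attacked by C4. The forecaster inferred that the path should show two distinguishable phases. For the height it expected a value above ordinary pericyclic barriers.

B: Before any number, the conventions.

A: For the energies, barriers are counted from the minimum at the reactant end of the path; unless something else is named they are given in electronic energy, in the gas phase, at B3LYP-D3(BJ)/def2-SVP. For the bonds, bond orders are Wiberg bond orders in the IAO basis.

B: Where is the top of the path, and how do the two bonds stand there?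

A: The reacting atoms form a ring of four atoms at the saddle point, and at 64% of the stretch of the path in which the bonds change the electronic energy at B3LYP-D3(BJ)/def2-SVP in the gas phase is 90.6 kcal/mol above the minimum at the reactant end of the path, with C4-C8 at 1.92 Å (bond order 0.38), C8-O9 at 2.11 Å (0.26).

B: How high is that as a barrier?

A: The calculation finds a barrier of 90.6 kcal/mol in electronic energy above the minimum at the reactant end of the path at B3LYP-D3(BJ)/def2-SVP in the gas phase. The second level on the same geometry yields a barrier of 88.7 kcal/mol in electronic energy above the minimum at the reactant end of the path at ωB97M-V/def2-TZVP//B3LYP-D3(BJ)/def2-SVP in the gas phase.

B: Set the height against the forecast.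

A: The blind forecast of 65.0 kcal/mol for the barrier in electronic energy above the minimum at the reactant end of the path at B3LYP-D3(BJ)/def2-SVP in the gas phase lies 25.6 kcal/mol under the calculated value.

B: On the position of the saddle point?

A: Here the blind forecast that the transition state would be late does not hold: judged by how far the bond changes have come, the transition state is central.

B: Which of the two bonds moves ahead of the other?

A: As to the sequence, the forecast that C8-O9 would change before C4-C8 along the path holds: along the path C4-C8 lags behind C8-O9.

B: Does that split the path?

A: Concerning its shape, the forecast that the path would run in two stages does not hold: along the path the bonds change in one stage.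

B: Then look past the top, at the small ring and at the distance between C8 and O9 near the product end.

A: There, at 98% of the stretch of the path in which the bonds change the electronic energy at B3LYP-D3(BJ)/def2-SVP in the gas phase is 56.8 kcal/mol above the minimum at the reactant end of the path, with C4-C8 at 1.50 Å (bond order 0.91), C8-O9 at 2.28 Å (0.09).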